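I start with what is drawn. The first partner is `CC(C)/[CH:1]=[N+:9](/C)[CH2-:2]`. C1 carries an isopropyl group and one hydrogen. C2 is a bare methylene end with the formal negative charge. N9 sits between them, bears a methyl group and has the formal positive charge. The second partner is `CO[C:8]#[CH:6]`. C8 carries the methoxy group, and C6 is the terminal carbon with its hydrogen.

Two bonds must form, and I see two ways to pair the ends. One way is `CC(C)/[CH:1]=[N+:9](/C)[CH2-:2].CO[C:8]#[CH:6]>>CO[C:8]1=[CH:6][C@@H:1](C(C)C)[N:9](C)[CH2:2]1`: C1 joins C6 and C2 joins C8. The substituted alkyne carbon C8 lands on the unsubstituted C2, so I call this the substituted carbon at unsubstituted carbon path. The other way is `CC(C)/[CH:1]=[N+:9](/C)[CH2-:2].CO[C:8]#[CH:6]>>CO[C:8]1=[CH:6][CH2:2][N:9](C)[C@@H:1]1C(C)C`: C1 joins C8 and C2 joins C6. Here the two substituted carbons meet, so this is the substituted carbon at substituted carbon path. Either way a five-membered ring closes, C1-N9 drops to a single bond and C6-C8 drops from a triple to a double bond.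

Which pairing should have the lower barrier? The forecaster reasoned that C2 would carry the larger share of carbanion character. It reasoned that the oxygen-bearing C8 would be the positively polarized alkyne carbon. Electrostatics should then draw C2 toward C8. The forecaster thought that C1 beside C8 would force the isopropyl and methoxy groups into the same region of the forming ring. It argued that the isopropyl group would be more comfortable beside the small terminal end of the alkyne. It judged that an orbital match of C2 with C6 would be the weaker consideration. The forecaster expected that the path joining C1 to C6 and C2 to C8 would have the lower barrier.

Here the level is ωB97M-V/def2-TZVP//B3LYP-D3(BJ)/def2-SVP in the gas phase, energies are told in electronic energy and a barrier is measured from the separated molecules, save where something else is named. The blind forecast that the substituted carbon at unsubstituted carbon path would have the lower barrier does not hold: the barrier in electronic energy above the separated molecules at ωB97M-V/def2-TZVP//B3LYP-D3(BJ)/def2-SVP in the gas phase on the substituted carbon at unsubstituted carbon path, -0.5 kcal/mol, and that on the substituted carbon at substituted carbon path, -0.1 kcal/mol, are about the same.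

Now I walk to each transition state. By bond order is meant the Wiberg bond order in the IAO basis, at B3LYP-D3(BJ)/def2-SVP. On both paths the reacting atoms form a ring of five atoms there.

I begin with the pairing of C1 with C6. The saddle point shows 2.77 Å for C1-C6 and 2.45 Å for C2-C8 at the transition state of the substituted carbon at unsubstituted carbon path. How far have the new bonds come? The two forming bonds have made 14% of their change in bond order on average. Does one of them run in front? C2-C8 and C1-C6 are about equally far along at the transition state of the substituted carbon at unsubstituted carbon path.

Now I turn to the pairing of C1 with C8. Here the saddle point shows 2.45 Å for C1-C8 and 2.72 Å for C2-C6 at the transition state of the substituted carbon at substituted carbon path. I put the same two questions again. The two forming bonds have made 16% of their change in bond order on average. For the pair itself, at the transition state of the substituted carbon at substituted carbon path, C1-C8 and C2-C6 are about equally far along.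

I have both saddle points, so I set the barriers side by side. The barrier in electronic energy above the separated molecules at ωB97M-V/def2-TZVP//B3LYP-D3(BJ)/def2-SVP in the gas phase of the substituted carbon at substituted carbon path and that of the substituted carbon at unsubstituted carbon path lie 0.4 kcal/mol apart, which counts as about the same. The substituted carbon at unsubstituted carbon path and the substituted carbon at substituted carbon path lie too close to name a winner.

What separates the two transition states? I take the bond progress next. The mean share of their change in bond order that the two forming bonds have made at the transition state of the substituted carbon at unsubstituted carbon path, 14%, and that at the transition state of the substituted carbon at substituted carbon path, 16%, are about the same. I look at the balance between the forming bonds. The synchronicity at the transition state of the substituted carbon at substituted carbon path, 0.91, is larger than that at the transition state of the substituted carbon at unsubstituted carbon path, 0.84. Where on the path do the two saddle points sit? The transition state is early in both paths.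

Then I go on to the two products. The reaction energy in electronic energy between the separate, relaxed molecules of the two sides at ωB97M-V/def2-TZVP//B3LYP-D3(BJ)/def2-SVP in the gas phase on the substituted carbon at unsubstituted carbon path, -98.3 kcal/mol, and that on the substituted carbon at substituted carbon path, -98.1 kcal/mol, are about the same.

I check the barriers once more. The barrier in electronic energy above the separated molecules at B3LYP-D3(BJ)/def2-SVP in the gas phase on the substituted carbon at unsubstituted carbon path, -2.5 kcal/mol, and that on the substituted carbon at substituted carbon path, -2.7 kcal/mol, are about the same.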